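Bonds to make and break in `COC(=O)COC(=O)[N:8]=[S@@:7](C)[CH2:2][CH3:5]>>[CH2:5]=[CH2:2].COC(=O)COC(=O)[NH:8][S:7]C`: H5-N8 forms, H5-C5 and C2-S7 break. As drawn, from left to right, this step is a syn elimination of a sulfilimine over five centres, the nitrogen taking the beta hydrogen, giving an alkene and a sulfenamide. The reactant `[CH3:5][CH2:2][S@:7](C)=[N:8]C(=O)OCC(=O)OC` is the sulfilimine, and S7 is its hub. As drawn, S7 carries three groups: a methyl group, an ethyl group attached through C2, and N8 by a double bond. S7 is also a stereocentre in this drawing. The ethyl group is just C2 and C5: C2 is the methylene end on S7, and C5 is the methyl end, with H5 as one of its three hydrogens. N8 has no hydrogen in the reactant. Its other neighbour is the carbonyl carbon of a carbamate, and the carbamate oxygen leads through a methylene group to a methyl ester. The reacting atoms make a chain: H5 on C5, C5 on C2, C2 on S7, S7 on N8. C5-C2 rises to a double bond, and C2 and C5 end up as the ethene `[CH2:5]=[CH2:2]`. The other product, `COC(=O)COC(=O)[NH:8][S:7]C`, is the sulfenamide: N8 now bears the former H5, and S7 now bears the methyl group and a single bond to N8, with the stereocentre gone. In this class one molecule passes through the saddle point; level, geometries and harmonic frequencies: B3LYP-D3(BJ)/def2-SVP; an ideal gas, 298.15 K, 1 atm; barriers count from the reactant at its lowest located minimum. From electronic to Gibbs free energy a barrier adds three changes: zero-point energy, thermal enthalpy, and entropy times minus the temperature. This step's barrier: 22.3 kcal/mol in electronic energy, 18.5 kcal/mol in free energy; the correction is -3.8 kcal/mol. 95 steps counted for the class: a median correction of -3.6 kcal/mol, four in five between -4.2 kcal/mol and -3.1 kcal/mol; this step's correction lies inside that range. The electronic barrier of a further step, lowered by 3.6 kcal/mol, estimates the barrier in free energy; the margin, 0.6 kcal/mol, was enough for at least four in five counted steps. Applied here the rule yields 18.7 kcal/mol, the calculation 18.5 kcal/mol; that leaves 0.2 kcal/mol, which is inside the margin. This step's electronic barrier is better taken from ωB97M-V/def2-TZVP, which on the same geometries gives 34.4 kcal/mol.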